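The bond that has to be made in `N#CCC1(CC#N)C[C:9](=[O+:6][O-:8])C1>>N#CCC1(CC#N)C[C:9]2(C1)[O:6][O:8]2` is C9-O8. The step drawn here, read from left to right, is a closure of a carbonyl oxide to a dioxirane. C9-O6 drops to a single bond, and the drawing marks no bond as broken. On the left stands the carbonyl oxide: C9 is a ring carbon, doubly bonded to O6, which carries a formal positive charge, and O6 is singly bonded to O8, which carries a formal negative charge. C9 bears no hydrogen; its other two bonds go to the methylene groups of a four-membered carbocycle. The fourth ring atom, opposite C9, bears two identical substituents, each a methylene group ending in a cyano group. On the right stands the dioxirane: C9-O8 closes a three-membered ring of C9, O6 and O8, and the formal charges are gone from both oxygens. C9 now has four single bonds, two to the oxygens and two to the ring methylene groups, and it is the spiro atom shared by the three-membered and the four-membered ring. One set of geometries, optimised at B3LYP-D3(BJ)/def2-SVP, serves both levels; a reaction energy is the difference between the reactant and the product, each at its lowest located minimum; the comparison is of electronic energies in the gas phase. From B3LYP-D3(BJ)/def2-SVP to ωB97M-V/def2-TZVP this step's reaction energy goes from -22.8 kcal/mol to -27.4 kcal/mol: a shift of -4.6 kcal/mol. Within the class, over 32 counted steps, the median shift is -4.6 kcal/mol and eight of ten fall between -5.9 kcal/mol and -3.8 kcal/mol; this step is not among those counted; it lies inside that span. For a further step of this class, the class's rule gives that step's reaction energy at ωB97M-V/def2-TZVP as the one at B3LYP-D3(BJ)/def2-SVP less 4.6 kcal/mol, give or take 1.3 kcal/mol, that span's farthest reach from its median; the margin is on the shift between the two levels alone, not on how accurate either level is. Worked on this step, -22.8 kcal/mol less 4.6 kcal/mol makes -27.4 kcal/mol: the value at ωB97M-V/def2-TZVP, to the tenth; the rule aside, 4.6 kcal/mol separates the value at B3LYP-D3(BJ)/def2-SVP from the value at ωB97M-V/def2-TZVP.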